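In `CC(N)([C:5](C)=[O:2])[CH2:1][OH:6]>>CC(N)([CH:5](C)[OH:2])[CH:1]=[O:6]`, the bonds to be made are C5-H1 and O2-H6, and the bonds to be broken are C1-H1 and O6-H6. In this step a carbon-hydrogen bond forms, a hydrogen-oxygen bond forms, a carbon-hydrogen bond breaks, a hydrogen-oxygen bond breaks, a carbon-oxygen single bond becomes a double bond and a carbon-oxygen double bond becomes a single bond; the steps of its class, steps that start from one molecule, taken from two public data sets and computed anew, all share this pattern of bonds between the same elements. For the class it counts which bonds change and which of them share an atom, nothing else in the molecule; no member has more than 10 non-hydrogen atoms. The reactant is an open-chain ketone that also carries a primary alcohol. Its central carbon bears a methyl group, an amino group, the carbonyl carbon C5 and the alcohol carbon C1. C5 carries a methyl group and is doubly bonded to O2. C1 carries H1, one further hydrogen and O6, and O6 carries H6. C1 and C5 are both neighbours of the central carbon and have no bond to each other, so H1 has to cross from C1 to C5, and H6 from O6 to O2. C1-O6 rises to a double bond, and C5-O2 drops to a single bond. At the saddle point the reacting atoms form a ring of six atoms: C1, H1, C5, O2, H6 and O6. The product carries an aldehyde group at C1, with O6 as its carbonyl oxygen, and a secondary alcohol at C5, where H1 is new and O2 now bears the former H6. Geometries from B3LYP-D3(BJ)/def2-SVP; on them electronic energies in the gas phase, barriers from the minimum at the reactant end of the path. Between B3LYP-D3(BJ)/def2-SVP and ωB97M-V/def2-TZVP this step's barrier moves by +2.6 kcal/mol: from 53.9 kcal/mol to 56.5 kcal/mol. Its class, 80 steps computed alike, has a median of +3.2 kcal/mol for that change, with eight of ten from +1.9 kcal/mol to +5.4 kcal/mol: this step lies inside that span. What carries over to a next step computed alike is the barrier at B3LYP-D3(BJ)/def2-SVP plus the class's median, with an allowance of 2.2 kcal/mol, as an estimate of the barrier at ωB97M-V/def2-TZVP: the sum lay that near in eight of ten or more of the steps counted. If nothing is added, this step's barrier at B3LYP-D3(BJ)/def2-SVP is 2.6 kcal/mol off the one at ωB97M-V/def2-TZVP; adding the median gives 57.1 kcal/mol and leaves 0.6 kcal/mol: within the allowance. The 80 steps counted include this step.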